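`N/[CH:4]=[CH:8]\N.[H]/[N:6]=[N:9]/N`

Look at the ring of atoms in which the bonds change, before you look at anything else. Go round it with me: C4, H4, N9, N6, H8, C8, and back to C4. At the saddle point these reacting atoms form a ring of six, and every change of this step happens inside it.

What are the two molecules? One is `N/[CH:4]=[CH:8]\N`, a carbon-carbon double bond with an amino group and a hydrogen on each carbon. The other is `[H]/[N:6]=[N:9]/N`, a nitrogen-nitrogen double bond with an amino group on N9 and a hydrogen on N6. What has to happen? C4-H4 breaks and C8-H8 breaks. N9-H4 forms and N6-H8 forms. You can read the rest off the drawn products. In `NC#CN` the two carbons are joined by a triple bond, and in `NNN` the three nitrogens are joined by single bonds only. Two hydrogens have crossed over, one to each nitrogen.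

Now the energies, and here you need a convention before any number: unless something else is named, an energy here is an electronic energy at B3LYP-D3(BJ)/def2-SVP in the gas phase, and a barrier is counted from the separated molecules. That is also the level at which the saddle point and the minima on both sides were optimised; every other level you will hear today is a single point on those geometries.

So what is open? How high is the barrier at the geometry's own level? What does each other level give for it? And how high do the products lie?

Take the barriers to begin with. On the geometries optimised at B3LYP-D3(BJ)/def2-SVP, the saddle point's and those of the minima on both sides, the barrier in electronic energy above the separated molecules in the gas phase comes to 60.7 kcal/mol at B3LYP-D3(BJ)/def2-SVP, 64.7 kcal/mol at B3LYP/def2-SVP, 71.8 kcal/mol at M06-2X/def2-TZVP and 73.0 kcal/mol at ωB97M-V/def2-TZVP.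

And the products? For the geometry's own level the calculation finds a reaction energy in electronic energy between the separate, relaxed molecules of the two sides at B3LYP-D3(BJ)/def2-SVP in the gas phase that comes to 42.8 kcal/mol. Leaving the same name without its dispersion term, you get a reaction energy in electronic energy between the separate, relaxed molecules of the two sides at B3LYP/def2-SVP//B3LYP-D3(BJ)/def2-SVP in the gas phase that comes to 41.8 kcal/mol. Next in the row comes a reaction energy in electronic energy between the separate, relaxed molecules of the two sides at M06-2X/def2-TZVP//B3LYP-D3(BJ)/def2-SVP in the gas phase that comes to 37.5 kcal/mol. The remaining level yields a reaction energy in electronic energy between the separate, relaxed molecules of the two sides at ωB97M-V/def2-TZVP//B3LYP-D3(BJ)/def2-SVP in the gas phase that comes to 40.6 kcal/mol.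

Now set each barrier against the one at the geometry's own level, in the same order of levels. How large is each shift, and which way does it go? To start the row, going from B3LYP-D3(BJ)/def2-SVP to B3LYP/def2-SVP//B3LYP-D3(BJ)/def2-SVP, in electronic energy in the gas phase, raises the barrier, counted from the separated molecules, by 4.0 kcal/mol. Then, going from B3LYP-D3(BJ)/def2-SVP to M06-2X/def2-TZVP//B3LYP-D3(BJ)/def2-SVP, in electronic energy in the gas phase, raises the barrier, counted from the separated molecules, by 11.0 kcal/mol. And to close the row, going from B3LYP-D3(BJ)/def2-SVP to ωB97M-V/def2-TZVP//B3LYP-D3(BJ)/def2-SVP, in electronic energy in the gas phase, raises the barrier, counted from the separated molecules, by 12.3 kcal/mol.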